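What exactly is "the barrier" of this step, when one saddle point seems to carry several numbers?

Let us take it slowly, beginning with the drawing: `C[N+:7](=[CH2:2])[C-:1](c1ccco1)/[CH:3]=[C:8](/C)[CH3:10]>>C[N:7]([CH3:2])/[C:1](c1ccco1)=[CH:3]\[C:8](C)=[CH2:10]`. On the left, C1 carries a five-membered ring with one oxygen and is bonded to N7. N7 bears the positive formal charge, and C1 bears the negative one. N7 also holds a methyl group and, by a double bond, the methylene carbon C2. On its other side C1 is joined to C3, and C3 is double-bonded to C8. C8 holds two methyl groups, and one of them is C10, the carbon with H10 on it.

Now compare the right side. H10-C2 forms and H10-C10 breaks, so H10 has moved from C10 to C2. C3-C1 rises to a double bond, C8-C3 drops to a single bond, C10-C8 rises to a double bond and N7-C2 drops to a single bond. The step drawn here, read from left to right, is a [1,6] shift of hydrogen from a methyl group, cis to the dipole on the far carbon of the vinyl group, to the methylene end of a vinyl azomethine ylide, giving an N-methyl-1-aminodiene.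

With that change in view, three things are open. How high is the climb to the saddle point? From which point is it counted? How does the number respond to the level of theory when the structures stay the same?

Every number needs its terms, and for this step unless something else is named, barriers are counted from the reactant at its lowest located minimum and given in electronic energy, in the gas phase, at ωB97M-V/def2-TZVP//B3LYP-D3(BJ)/def2-SVP. The hydrogen transfer then has a barrier of 9.9 kcal/mol in electronic energy above the reactant at its lowest located minimum at ωB97M-V/def2-TZVP//B3LYP-D3(BJ)/def2-SVP in the gas phase.

Take the starting point next. Going down from the saddle point on the reactant side leads to a minimum, and that minimum is a starting point of its own. The same saddle point carries a barrier of 7.6 kcal/mol in electronic energy above the minimum at the reactant end of the path at ωB97M-V/def2-TZVP//B3LYP-D3(BJ)/def2-SVP in the gas phase.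

Turn now to the level. The geometries stay as they are, and only the energy evaluation changes. Keeping the structures of the saddle point and of the minima on both sides as B3LYP-D3(BJ)/def2-SVP gave them, the barrier in electronic energy above the reactant at its lowest located minimum in the gas phase is 7.3 kcal/mol at B3LYP-D3(BJ)/def2-SVP, 10.0 kcal/mol at M06-2X/6-311+G(d,p), 9.1 kcal/mol at ωB97X-D/def2-TZVP and 9.9 kcal/mol at ωB97M-V/def2-TZVP. Each shift can be read against the geometry's own level. From B3LYP-D3(BJ)/def2-SVP to M06-2X/6-311+G(d,p)//B3LYP-D3(BJ)/def2-SVP the barrier, counted from the reactant at its lowest located minimum, rises by 2.7 kcal/mol; both barriers are in electronic energy in the gas phase. In the same way, from B3LYP-D3(BJ)/def2-SVP to ωB97X-D/def2-TZVP//B3LYP-D3(BJ)/def2-SVP the barrier, counted from the reactant at its lowest located minimum, rises by 1.8 kcal/mol; both barriers are in electronic energy in the gas phase.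

Finally, where does the step lead? The step has a -19.0 kcal/mol reaction energy in electronic energy between the minima at the two ends of the path at B3LYP-D3(BJ)/def2-SVP in the gas phase. It shows a -23.9 kcal/mol reaction energy in electronic energy between the minima at the two ends of the path at ωB97M-V/def2-TZVP//B3LYP-D3(BJ)/def2-SVP in the gas phase.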